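`C[BH-:5](C)[N+:9](C(F)F)=[C:8](C)C>>C[B:5](C)[N:9](C(F)F)[CH:8](C)C`

`CC(=O)OC[N+:9]([BH-:5](C)C)=[C:8](C)C>>CC(=O)OC[N:9]([B:5](C)C)[CH:8](C)C`

One class holds both reactions shown: taken from left to right as drawn, either one is a hydride shift from boron to carbon in the Lewis adduct of a borane and an imine.

The single change between the two structures is the group on N9: the difluoromethyl member has a difluoromethyl group there, the acetoxymethyl member an acetoxymethyl group. Each left-hand side is one molecule, the adduct. In it, B5 bears H5 and two methyl groups and has a formal negative charge. N9 is bonded to B5 and has a formal positive charge, and a double bond joins N9 to C8, which bears two methyl groups of its own. Each right-hand side is also one molecule, with neither formal charge. In both reactions, B5-H5 is lost and H5-C8 forms, and C8-N9 drops to a single bond. B5 ends up with three bonds, and C8 becomes a carbon bearing the former H5 and its two methyl groups. The varied group sits directly on N9 on both sides, so it stands on an atom whose bonds change, and next to B5 and C8. A carbon of the group makes the attachment. In the difluoromethyl member, that carbon bears the two fluorines. In the acetoxymethyl member, it is a methylene carbon, and the ester oxygen and then the carbonyl carbon lie beyond it.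

The same structures, those optimised at B3LYP-D3(BJ)/def2-SVP, are used at both levels; for both members the reaction energy is taken between the reactant and the product, each at its lowest located minimum, right-hand side less left-hand side; which member has the lower, that is the more negative, reaction energy is said only for differences above 1.0 kcal/mol; gas phase and electronic energy are common to the four reaction energies.

The difluoromethyl member has a reaction energy of -37.0 kcal/mol at M06-2X/def2-TZVP, the acetoxymethyl member one of -33.2 kcal/mol; the difference comes to 3.8 kcal/mol, and the lower value belongs to the difluoromethyl member.

For the reaction energy at ωB97M-V/def2-TZVP the calculation returns -36.4 kcal/mol for the difluoromethyl member and -32.8 kcal/mol for the acetoxymethyl member; the difluoromethyl member's reaction energy is the lower of the two, by 3.6 kcal/mol.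

The difference, the acetoxymethyl member's reaction energy less the difluoromethyl member's, is itself a reaction energy: that of a formal exchange, the acetoxymethyl member's reaction run forwards and the difluoromethyl member's run backwards.

The shifts from M06-2X/def2-TZVP to ωB97M-V/def2-TZVP are +0.6 kcal/mol (the difluoromethyl member) and +0.4 kcal/mol (the acetoxymethyl member); the difference between the two changes by 0.2 kcal/mol, from +3.8 kcal/mol to +3.6 kcal/mol.

For this class the count runs over 115 pairs, which draw on 80 reactions: the median shift of a reaction energy is 0.6 kcal/mol in size, the median change of a difference 0.2 kcal/mol; eight in ten differences change by 0.4 kcal/mol or less; 82 pairs can be ranked at M06-2X/def2-TZVP, and at ωB97M-V/def2-TZVP the ranking is unchanged in 78, reversed in none and lost, as too close, in 4; that count includes this pair.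

In the case of one more pair from this class, take the difference at ωB97M-V/def2-TZVP to be its value at M06-2X/def2-TZVP: within 0.4 kcal/mol of that value eight times out of ten; the lower member stays the lower in 78 of 82 pairs that can be ranked; the 0.2 kcal/mol of a difference compares with 0.6 kcal/mol for a reaction energy on its own: at least double; whether either level is right in itself, these counts do not say.

This pair's own difference changes by 0.2 kcal/mol between the two settings, within the rule's 0.4 kcal/mol; and the difluoromethyl member keeps the lower reaction energy from M06-2X/def2-TZVP to ωB97M-V/def2-TZVP.

How often such an estimate holds was counted on some computed cases of the class; for further cases it may hold less often.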